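In the tert-butyl reactant `CC(C)(C)[C:4]1=[CH:6][C@H:8]2[N:3]=[N:7][C@:9]1(C)[N:10]=[N:2]2`, two bridgeheads, C8 and C9, are spanned by three two-atom bridges: C4 and C6, then N3 and N7, then N2 and N10, each pair joined by a double bond. C9 carries a methyl group, C8 a hydrogen, and C4 the group that varies: tert-butyl here, ethoxy in `CCOC1=C[C@H]2N=N[C@]1(C)N=N2`. The reaction as drawn is `CC(C)(C)[C:4]1=[CH:6][C@H:8]2[N:3]=[N:7][C@:9]1(C)[N:10]=[N:2]2>>CC(C)(C)[c:4]1[c:9](C)[n:7][n:3][cH:8][cH:6]1.[N:2]#[N:10]`. C9-N10 and N2-C8 break, N2 and N10 leave as dinitrogen, and C4, C6, C8, N3, N7 and C9 remain as a six-membered ring. The varied group thus stands on an atom that neither forms nor breaks a bond as drawn, next to C9, one end of a breaking bond.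

The forecaster reasoned that an ethoxy group on C4 would feed an oxygen lone pair into the conjugated system growing in the ring. That donation should stabilise the transition state relative to the reactant. The forecaster expected the ring to flatten on the way to the transition state, and it expected the tert-butyl group to be pressed toward the methyl group on C9. That repulsion should add slightly to the barrier of the tert-butyl member. The forecaster concluded that the ethoxy member would have the lower barrier, and that the two effects would combine into the gap between the members.

The level here is ωB97M-V/def2-TZVP//B3LYP-D3(BJ)/def2-SVP in the gas phase and the kind of energy electronic energy, save where another is named; a barrier is measured from the reactant at its lowest located minimum. The blind forecast that the ethoxy member would have the lower barrier does not hold: the barrier in electronic energy above the reactant at its lowest located minimum at ωB97M-V/def2-TZVP//B3LYP-D3(BJ)/def2-SVP in the gas phase for the tert-butyl member, 1.9 kcal/mol, is lower than that for the ethoxy member, 3.2 kcal/mol. As for the size of the gap, the blind forecast of 1.5 kcal/mol for the gap by which the ethoxy member would lie below the other, both barriers taken in electronic energy above the reactant at its lowest located minimum at ωB97M-V/def2-TZVP//B3LYP-D3(BJ)/def2-SVP in the gas phase, came out 2.8 kcal/mol too large. Set side by side, the barrier in electronic energy above the reactant at its lowest located minimum at ωB97M-V/def2-TZVP//B3LYP-D3(BJ)/def2-SVP in the gas phase of the ethoxy member lies 1.3 kcal/mol above that of the tert-butyl member.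

The transition states come next. By bond order is meant the Wiberg bond order in the IAO basis, by charge the IAO charge, at B3LYP-D3(BJ)/def2-SVP. The breaking bond at C9, the atom beside the varied group, is C9-N10; its counterpart at the other bridgehead is N2-C8. C9-N10 and N2-C8 are about equally far along at the transition state of the tert-butyl member, and at the transition state of the ethoxy member, N2-C8 and C9-N10 are about equally far along. Along the path, the transition state is early in both members. Across the reacting atoms, the two members are about the same in the mean share of their change in bond order that the two breaking bonds have made, the charge on C9, the charge on N10, the charge on N2, the charge on C8 and the synchronicity, all at the transition state. At the end of the path stand the six-membered ring and dinitrogen, and the reaction energy in electronic energy between the separate, relaxed molecules of the two sides at ωB97M-V/def2-TZVP//B3LYP-D3(BJ)/def2-SVP in the gas phase for the tert-butyl member, -59.8 kcal/mol, is higher than that for the ethoxy member, -63.4 kcal/mol. One further pair of barriers remains. The barrier in electronic energy above the reactant at its lowest located minimum at B3LYP-D3(BJ)/def2-SVP in the gas phase for the tert-butyl member, 1.0 kcal/mol, and that for the ethoxy member, 2.0 kcal/mol, are about the same.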